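A: Read the bonds off `O=[C:6]1[CH:2]=[C:4](C(F)F)[C@@H:8]1Cl>>O=[C:6]=[CH:2]/[C:4](C(F)F)=[CH:8]\Cl`. C6-C8 breaks. C6-C2 rises to a double bond and C4-C8 rises to a double bond, while C2-C4 drops to a single bond. No new bond joins atoms that were apart.

B: What does that do to the skeleton, and which groups stand where?

A: The left side is a four-membered ring of C6, C2, C4 and C8. C6 carries the carbonyl oxygen, C4 the difluoromethyl group and C8 the chlorine; C2 and C8 each carry a hydrogen. On the right side the ring is gone: these four carbons form an open chain, with C6 doubly bonded to both the oxygen and C2, and C4 doubly bonded to C8.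

A: The step drawn here, read from left to right, is an electrocyclic ring opening of a cyclobutenone to a vinylketene.

B: Where was the saddle point found?

A: The saddle point and the minima on both sides were optimised at B3LYP-D3(BJ)/def2-SVP. Every other level here is a single point on those geometries.

B: Then the questions are these. What does each other level do to the barrier, and by how much? How high is the barrier at each level? What is the reaction energy at each?

A: The convention comes ahead of any energy. Barriers are counted from the reactant at its lowest located minimum; unless something else is named they are given in electronic energy, in the gas phase, at B3LYP-D3(BJ)/def2-SVP.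

B: Keep the basis set of the geometry and change the functional. What happens to the barrier?

A: Going from B3LYP-D3(BJ)/def2-SVP to PBE0-D3(BJ)/def2-SVP//B3LYP-D3(BJ)/def2-SVP, in electronic energy in the gas phase, raises the barrier, counted from the reactant at its lowest located minimum, by 2.9 kcal/mol.

B: Now keep that functional and change the basis set.

A: Going from B3LYP-D3(BJ)/def2-SVP to PBE0-D3(BJ)/def2-TZVP//B3LYP-D3(BJ)/def2-SVP, in electronic energy in the gas phase, raises the barrier, counted from the reactant at its lowest located minimum, by 1.7 kcal/mol.

B: Two levels remain, each with a different functional on that same basis set. Take ωB97M-V/def2-TZVP.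

A: Going from B3LYP-D3(BJ)/def2-SVP to ωB97M-V/def2-TZVP//B3LYP-D3(BJ)/def2-SVP, in electronic energy in the gas phase, raises the barrier, counted from the reactant at its lowest located minimum, by 2.9 kcal/mol.

B: And ωB97X-D/def2-TZVP?

A: Going from B3LYP-D3(BJ)/def2-SVP to ωB97X-D/def2-TZVP//B3LYP-D3(BJ)/def2-SVP, in electronic energy in the gas phase, raises the barrier, counted from the reactant at its lowest located minimum, by 3.9 kcal/mol.

B: Those were the shifts. What are the barriers themselves, in the same order of levels?

A: The barrier in electronic energy above the reactant at its lowest located minimum in the gas phase, always with the saddle point and the minima on both sides as optimised at B3LYP-D3(BJ)/def2-SVP, comes to 32.3 kcal/mol at B3LYP-D3(BJ)/def2-SVP, 35.2 kcal/mol at PBE0-D3(BJ)/def2-SVP, 34.0 kcal/mol at PBE0-D3(BJ)/def2-TZVP, 35.2 kcal/mol at ωB97M-V/def2-TZVP and 36.2 kcal/mol at ωB97X-D/def2-TZVP.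

B: Now the two ends of the step. What is the reaction energy, read from left to right, at the level of the geometry?

A: The calculation arrives at a -8.9 kcal/mol reaction energy in electronic energy between the separate, relaxed molecules of the two sides at B3LYP-D3(BJ)/def2-SVP in the gas phase.

B: And at the single points, in the same order?

A: Next comes a -4.6 kcal/mol reaction energy in electronic energy between the separate, relaxed molecules of the two sides at PBE0-D3(BJ)/def2-SVP//B3LYP-D3(BJ)/def2-SVP in the gas phase. The change of basis set brings a -5.6 kcal/mol reaction energy in electronic energy between the separate, relaxed molecules of the two sides at PBE0-D3(BJ)/def2-TZVP//B3LYP-D3(BJ)/def2-SVP in the gas phase. The third single point yields a -6.0 kcal/mol reaction energy in electronic energy between the separate, relaxed molecules of the two sides at ωB97M-V/def2-TZVP//B3LYP-D3(BJ)/def2-SVP in the gas phase. The fourth yields a -5.5 kcal/mol reaction energy in electronic energy between the separate, relaxed molecules of the two sides at ωB97X-D/def2-TZVP//B3LYP-D3(BJ)/def2-SVP in the gas phase.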